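Student: How does the formyl group get from the quaternary carbon to the end of the alkyne, and what does the trip cost?

Let us read the drawing before anything else. The reactant is `CC[C:4](C)([C:2]#[CH:7])[CH:5]=O`. C4 is a quaternary carbon: it carries an ethyl group, a methyl group, the aldehyde carbon C5 and the alkyne carbon C2. C2 is triply bonded to C7, which bears the alkyne hydrogen. The product is `CC[C:4](C)=[C:2]=[CH:7][CH:5]=O`, an allene in which C7 now bears the aldehyde.

Comparing the two drawings gives the bond changes. C4-C5 breaks. C5-C7 forms. C4-C2 rises to a double bond. In the product C7 and C2 share a double bond where the reactant had a triple one. The reacting atoms C4, C2, C7 and C5 make a ring of four atoms at the transition state.

What would one expect from the structures alone? A forecaster who saw only the drawings reasoned that a carbon group migrating over three atoms would be costly, since C5 should have to release one sigma bond while its hold on the other terminus would still be weak. It thought the carbonyl group could ease the transfer somewhat, yet it expected the barrier to stay high. The forecaster reasoned that C7 would become reachable only once C5 had moved over, so it expected C4-C5 to change before C5-C7. The forecaster judged the overall energy change to be small, so the transition state should be central. It also expected the new bond to be made on the descent, so that the path would run in two stages.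

Now follow the computed path. Two conventions are needed: unless something else is named, an energy here is an electronic energy at B3LYP-D3(BJ)/def2-SVP in the gas phase, and a barrier is counted from the minimum at the reactant end of the path, and bond orders are Wiberg bond orders in the IAO basis.

Look at the four-membered ring on the way up, where C5 sits between its old partner and its new one: 26% into the stretch of the path in which the bonds change, the electronic energy at B3LYP-D3(BJ)/def2-SVP in the gas phase stands at 46.1 kcal/mol above the minimum at the reactant end of the path; C5-C7 is 2.14 Å long (bond order 0.26), C4-C5 is 1.95 Å long (0.55).

Where is the top? The calculation finds that the transition state lies at 33% of the stretch of the path in which the bonds change. On that position, the blind forecast that the transition state would be central holds: judged by how far the bond changes have come, the transition state is central.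

How high is it? The climb ends with a barrier in electronic energy above the minimum at the reactant end of the path at B3LYP-D3(BJ)/def2-SVP in the gas phase that comes to 50.7 kcal/mol. A single-point energy on the same geometry gives a barrier in electronic energy above the minimum at the reactant end of the path at ωB97M-V/def2-TZVP//B3LYP-D3(BJ)/def2-SVP in the gas phase that comes to 54.3 kcal/mol. As for the height, the blind forecast of 48.0 kcal/mol for the barrier in electronic energy above the minimum at the reactant end of the path at B3LYP-D3(BJ)/def2-SVP in the gas phase lies 2.7 kcal/mol under the calculated value.

Which of the two sigma bonds moves when? For the old bond, C4-C5 is half changed at 30% of the stretch of the path in which the bonds change, and for the new one, C5-C7 is half changed at 38% of that stretch. The blind forecast that C4-C5 would change before C5-C7 along the path has the numbers leaning for it: they put C4-C5 ahead, though not by enough on every measure for a firm call.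

The course of the path as a whole is the next question: the forecast that the path would run in two stages does not hold: the path runs in one stage.

Finally, look at the product end, where the aldehyde sits on C7 and the allene is in place: 99% into the stretch of the path in which the bonds change, the electronic energy at B3LYP-D3(BJ)/def2-SVP in the gas phase stands at 4.2 kcal/mol above the minimum at the reactant end of the path; C5-C7 is 1.51 Å long (bond order 0.95), C4-C5 is 3.02 Å long (0.04).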